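`CS[c:7]1o[cH:1][cH:3][cH:5]1.Fc1cc(F)cc([CH:8]=[O:2])c1`

On the furan ring of the first molecule, a methylthio group sits on C7, and C1, on the other side of the ring oxygen, carries a hydrogen. The second molecule is an aldehyde: C8 is double-bonded to O2 and carries a phenyl ring with two fluorines. The step as drawn is `CS[c:7]1o[cH:1][cH:3][cH:5]1.Fc1cc(F)cc([CH:8]=[O:2])c1>>CS[C@:7]12O[C@H:1]([CH:3]=[CH:5]1)[O:2][C@@H:8]2c1cc(F)cc(F)c1`. C7-C8 forms, C1-O2 forms, C8-O2 drops to a single bond, C7-C5 drops to a single bond, C3-C1 drops to a single bond, and C5-C3 rises to a double bond. The step drawn here, read from left to right, is a hetero-Diels-Alder reaction of a diene with a heterodienophile.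

The forecaster reasoned that the methylthio group would feed electron density into the furan and that the fluorines would drain it from C8. Such a polar path should make the barrier lower than for a plain furan with a simple alkene. Disrupting the furan ring and the weak dienophile character of a carbonyl should keep it from being trivial. The forecaster reasoned that the reaction would lose the furan ring and the aldehyde's conjugation with the aryl ring, and that it would gain a strong carbon-oxygen single bond. It concluded that the reaction would release energy on balance.

Energies are given in electronic energy at ωB97M-V/def2-TZVP//B3LYP-D3(BJ)/def2-SVP in the gas phase and a barrier is counted from the separated molecules, unless something else is named. The calculation finds a 22.7 kcal/mol barrier above the separated molecules, in electronic energy at ωB97M-V/def2-TZVP//B3LYP-D3(BJ)/def2-SVP in the gas phase. The blind forecast of 24.0 kcal/mol for the barrier in electronic energy above the separated molecules at ωB97M-V/def2-TZVP//B3LYP-D3(BJ)/def2-SVP in the gas phase was 1.3 kcal/mol too high, which counts as a hit.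

Now the other kinds of energy for the same saddle point. Next comes a 23.9 kcal/mol barrier above the separated molecules, in electronic energy with zero-point energy at ωB97M-V/def2-TZVP//B3LYP-D3(BJ)/def2-SVP in the gas phase. After that stands a 23.2 kcal/mol barrier above the separated molecules, in enthalpy at ωB97M-V/def2-TZVP//B3LYP-D3(BJ)/def2-SVP in the gas phase. The step to free energy brings a 37.9 kcal/mol barrier above the separated molecules, in free energy (harmonic, 1 atm) at ωB97M-V/def2-TZVP//B3LYP-D3(BJ)/def2-SVP in the gas phase. The treatment of low modes after Grimme gives each vibration an entropy between that of a harmonic oscillator and that of a free rotor, closer to the rotor the softer the vibration, and it leaves zero-point energy and enthalpy harmonic. That treatment yields a 38.8 kcal/mol barrier above the separated molecules, in free energy (low modes after Grimme, 1 atm) at ωB97M-V/def2-TZVP//B3LYP-D3(BJ)/def2-SVP in the gas phase. Switching the standard state brings a 36.0 kcal/mol barrier above the separated molecules, in free energy (harmonic, 1 M) at ωB97M-V/def2-TZVP//B3LYP-D3(BJ)/def2-SVP in the gas phase. With both changes in place, the figure is a 36.9 kcal/mol barrier above the separated molecules, in free energy (low modes after Grimme, 1 M) at ωB97M-V/def2-TZVP//B3LYP-D3(BJ)/def2-SVP in the gas phase.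

Now the method. Keeping the structures of the saddle point and of the minima on both sides as B3LYP-D3(BJ)/def2-SVP gave them, the barrier in electronic energy above the separated molecules in the gas phase is 21.8 kcal/mol at B3LYP-D3(BJ)/def2-SVP, 25.8 kcal/mol at B3LYP-D3(BJ)/def2-TZVP, 24.1 kcal/mol at ωB97X-D/6-311+G(d,p) and 22.7 kcal/mol at ωB97M-V/def2-TZVP. In electronic energy in the gas phase, the change from B3LYP-D3(BJ)/def2-SVP to B3LYP-D3(BJ)/def2-TZVP//B3LYP-D3(BJ)/def2-SVP raises the barrier, counted from the separated molecules, by 4.0 kcal/mol. On the same structures, in electronic energy in the gas phase, the change from B3LYP-D3(BJ)/def2-SVP to ωB97X-D/6-311+G(d,p)//B3LYP-D3(BJ)/def2-SVP raises the barrier, counted from the separated molecules, by 2.3 kcal/mol.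

Now where the step leads. The path ends with a reaction energy of 6.5 kcal/mol between the minima at the two ends of the path, in electronic energy at ωB97M-V/def2-TZVP//B3LYP-D3(BJ)/def2-SVP in the gas phase. Beside it stands a reaction energy of 14.1 kcal/mol between the minima at the two ends of the path, in electronic energy at B3LYP-D3(BJ)/def2-SVP in the gas phase. The calculation also gives a reaction energy of 1.8 kcal/mol between the separate, relaxed molecules of the two sides, in electronic energy at ωB97M-V/def2-TZVP//B3LYP-D3(BJ)/def2-SVP in the gas phase. On the overall balance, the blind forecast of -8.0 kcal/mol for the reaction energy in electronic energy between the separate, relaxed molecules of the two sides at ωB97M-V/def2-TZVP//B3LYP-D3(BJ)/def2-SVP in the gas phase was 9.8 kcal/mol too low.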